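The alkene `CC(C)(C)/[CH:7]=[CH:1]/[N+](=O)[O-]` carries a nitro group on C1 and a tert-butyl group on C7, and those two carbons are joined by the double bond. The peracid `[O:9]=[C:6]([O:8][OH:2])C(F)(F)F` carries a trifluoromethyl group on C6, the carbon that also holds O8 and O9. O2 sits at the end of the peroxide unit and holds H2. The whole change as drawn is `CC(C)(C)/[CH:7]=[CH:1]/[N+](=O)[O-].FC(F)(F)[C:6](=[O:9])[O:8][OH:2]>>CC(C)(C)[C@H:7]1[C@H:1]([N+](=O)[O-])[O:2]1.FC(F)(F)[C:6]([OH:9])=[O:8]`.

The step drawn here, read from left to right, is an epoxidation of an alkene by a peracid (the Prilezhaev reaction).

In the drawn product O2 closes a ring with C1 and C7, so C7-O2 and C1-O2 form. O2-O8 and O2-H2 break, and the new bond H2-O9 forms in the same step.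

The forecaster reasoned that the nitro group would make the double bond a poor partner for an electrophilic oxygen and would push the barrier up. It reasoned that the trifluoromethyl group should make the peroxide oxygen more electrophilic and the departing carboxylate a better leaving group. The forecaster judged that these two effects would partly cancel and leave the barrier somewhat above that of a simple alkene. For the reaction energy the forecaster reasoned that trading the weak peroxide bond and the carbon-carbon pi bond for two strong carbon-oxygen bonds would make the step strongly exothermic.

How high is the climb? What follows is electronic energy at ωB97M-V/def2-TZVP on geometries from B3LYP-D3(BJ)/def2-SVP in the gas phase, with each barrier counted from the separated molecules, wherever nothing else is named. The calculation finds a barrier that comes to 23.1 kcal/mol above the separated molecules, in electronic energy at ωB97M-V/def2-TZVP//B3LYP-D3(BJ)/def2-SVP in the gas phase. On the height of that climb, the blind forecast of 22.0 kcal/mol for the barrier in electronic energy above the separated molecules at ωB97M-V/def2-TZVP//B3LYP-D3(BJ)/def2-SVP in the gas phase proved 1.1 kcal/mol too low, which counts as a hit.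

The separated molecules are one place to start counting, and the complex of the two partners is another. From the complex, the same saddle point has a barrier that comes to 31.4 kcal/mol above the complex of the two partners, in electronic energy at ωB97M-V/def2-TZVP//B3LYP-D3(BJ)/def2-SVP in the gas phase. The two zeros can also be set side by side on the method used for the geometries. Counted from the complex of the two partners the barrier in electronic energy at B3LYP-D3(BJ)/def2-SVP in the gas phase is 13.9 kcal/mol higher than counted from the separated molecules. The depth of the complex is no sharp number here: in a double-zeta basis close partners borrow each other's basis functions, and that lowers both the complex and the transition state by a few kcal/mol against the separated molecules.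

Now keep the structures and change only the method. One set of structures, the saddle point and the minima on both sides as optimised at B3LYP-D3(BJ)/def2-SVP, gives a barrier in electronic energy above the separated molecules in the gas phase of 10.9 kcal/mol at B3LYP-D3(BJ)/def2-SVP, 24.6 kcal/mol at M06-2X/6-31G(d), 27.7 kcal/mol at M06-2X/def2-TZVP, 14.5 kcal/mol at PBE0-D3(BJ)/def2-SVP and 23.1 kcal/mol at ωB97M-V/def2-TZVP. Set against the method of the geometries, from B3LYP-D3(BJ)/def2-SVP to PBE0-D3(BJ)/def2-SVP//B3LYP-D3(BJ)/def2-SVP the barrier, counted from the separated molecules, rises by 3.6 kcal/mol; both barriers are in electronic energy in the gas phase. Next, from B3LYP-D3(BJ)/def2-SVP to M06-2X/6-31G(d)//B3LYP-D3(BJ)/def2-SVP the barrier, counted from the separated molecules, rises by 13.7 kcal/mol; both barriers are in electronic energy in the gas phase. The third comparison is this one: from B3LYP-D3(BJ)/def2-SVP to M06-2X/def2-TZVP//B3LYP-D3(BJ)/def2-SVP the barrier, counted from the separated molecules, rises by 16.8 kcal/mol; both barriers are in electronic energy in the gas phase.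

Where does the step lead? The two sides show a -53.5 kcal/mol reaction energy between the separate, relaxed molecules of the two sides, in electronic energy at ωB97M-V/def2-TZVP//B3LYP-D3(BJ)/def2-SVP in the gas phase. The blind forecast of -52.0 kcal/mol for the reaction energy in electronic energy between the separate, relaxed molecules of the two sides at ωB97M-V/def2-TZVP//B3LYP-D3(BJ)/def2-SVP in the gas phase proved 1.5 kcal/mol too high, which counts as a hit. The path itself has a -56.2 kcal/mol reaction energy between the minima at the two ends of the path, in electronic energy at ωB97M-V/def2-TZVP//B3LYP-D3(BJ)/def2-SVP in the gas phase. The method of the geometries has a -53.3 kcal/mol reaction energy between the minima at the two ends of the path, in electronic energy at B3LYP-D3(BJ)/def2-SVP in the gas phase.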